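`CO[C@@H:4]1[CH:9]=[CH:3][O:7]1>>CO/[CH:4]=[CH:9]/[CH:3]=[O:7]`

`C[Si](C)(C)[C@H:4]1[CH:9]=[CH:3][O:7]1>>C[Si](C)(C)/[CH:4]=[CH:9]/[CH:3]=[O:7]`

Each of the two reactions drawn here, read from left to right, is a four-electron ring opening of a 2H-oxete.

The methoxy member and the trimethylsilyl member start from the same kind of ring and open it the same way. Each starting molecule is a four-membered ring of one oxygen and three carbons. Going round it, O7 is bonded to C3, C3 is double-bonded to C9, C9 is bonded to C4, and C4 is bonded back to O7. C4 is the one saturated ring atom, carrying a hydrogen and the substituent. One bond breaks in each reaction: O7-C4 is lost, and no bond forms between atoms that were apart. O7-C3 rises to a double bond, C9-C4 rises to a double bond, and C3-C9 drops to a single bond. The one change sits on C4, an atom of the breaking bond: the methoxy member has a methoxy group there, bonded through its oxygen, and the trimethylsilyl member has a trimethylsilyl group, bonded through silicon. The products are open-chain aldehydes, with C3 and O7 as the carbonyl and the group still on C4.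

A barrier means, for both members, the height above the reactant at its lowest located minimum; the energies at both levels rest on the geometries optimised at B3LYP-D3(BJ)/def2-SVP; no lower barrier is named where the two lie within 1.0 kcal/mol; all barriers here are electronic energies in the gas phase.

At M06-2X/def2-TZVP the calculation gives 15.6 kcal/mol for the methoxy member and 31.4 kcal/mol for the trimethylsilyl member; between the two lies a gap of 15.8 kcal/mol, the methoxy member being the lower.

At ωB97M-V/def2-TZVP one finds a barrier of 13.2 kcal/mol for the methoxy member and of 28.3 kcal/mol for the trimethylsilyl member; the gap is 15.1 kcal/mol, and the lower barrier is the methoxy member's.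

The methoxy member's barrier moves by -2.4 kcal/mol from M06-2X/def2-TZVP to ωB97M-V/def2-TZVP, the trimethylsilyl member's by -3.1 kcal/mol; the gap, the trimethylsilyl member's barrier less the methoxy member's, goes from +15.8 kcal/mol to +15.1 kcal/mol: a move of 0.7 kcal/mol.

Taking the counted pairs of the class together, 368 pairs of 264 reactions, the sizes of the moves have these medians: 2.6 kcal/mol for a barrier, 0.2 kcal/mol for a gap; for eight of ten gaps the move is 0.4 kcal/mol or less; of the 296 pairs whose gap is called at M06-2X/def2-TZVP, the order is kept at ωB97M-V/def2-TZVP by 288, turned round by none and too close to call for 8; the count holds this pair too.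

Turning to a further pair of the class, the gap at M06-2X/def2-TZVP stands for the gap at ωB97M-V/def2-TZVP, give or take 0.4 kcal/mol in eight cases of ten; a barrier by itself moves by 2.6 kcal/mol in the median, at least twice as far as a gap (0.2 kcal/mol); none of these numbers says how accurate either level is.

Worked on this pair: a move of 0.7 kcal/mol, beyond the 0.4 kcal/mol that eight of ten keep; the order of the two holds, with the methoxy member the lower at M06-2X/def2-TZVP as at ωB97M-V/def2-TZVP.

How often such an estimate holds was counted on some computed cases of the class; for further cases it may hold less often.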